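Swap one hydrogen at the end of butadiene for a nitro group, right on a carbon that has to make a new bond: what happens to the barrier for adding an aldehyde across that diene?

The reaction with the plain diene is `[CH2:8]=[CH:7][CH:1]=[CH2:2].c1cc(C[CH:6]=[O:3])co1>>c1cc(C[C@@H:6]2[CH2:8][CH:7]=[CH:1][CH2:2][O:3]2)co1`. The one with the nitro group is `O=[N+]([O-])/[CH:2]=[CH:1]/[CH:7]=[CH2:8].c1cc(C[CH:6]=[O:3])co1>>O=[N+]([O-])[C@@H:2]1[CH:1]=[CH:7][CH2:8][C@H:6](Cc2ccoc2)[O:3]1`. Both use the same aldehyde, `O=CCc1ccoc1`, which carries a furan ring on its side chain.

Reading the drawings, C8 bonds to the aldehyde carbon C6 and C2 bonds to the aldehyde oxygen O3, so two bonds form and a six-membered ring closes. C6-O3 drops to a single bond, C8-C7 and C1-C2 each drop to a single bond, and C7-C1 rises to a double bond.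

One thing separates the two reactions: the group on C2, hydrogen in one member and nitro in the other. C2 is itself a reacting atom, the one that gains the bond to O3. C8 stands at the other end of the diene and carries the same atoms in both members.

That leaves three questions open. Which way does the barrier go? Does C2-O3, with the nitro group on its carbon, look any different from the same bond in the hydrogen member? And does C8-C6, at the other end, change at all?

Unless the sentence names something else, read every energy as electronic energy at ωB97M-V/def2-TZVP on geometries from B3LYP-D3(BJ)/def2-SVP in the gas phase and every barrier as measured from the separated molecules. In the calculation, from the hydrogen member to the nitro member the barrier in electronic energy above the separated molecules at ωB97M-V/def2-TZVP//B3LYP-D3(BJ)/def2-SVP in the gas phase goes up by 1.3 kcal/mol, from 24.7 kcal/mol to 26.0 kcal/mol.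

Now the transition states. Each has its reacting atoms in a ring of six atoms, and each is endo. The optimised structures have lengths of 2.04 Å for C8-C6 and 2.03 Å for C2-O3 at the transition state of the hydrogen member, and lengths of 1.98 Å for C8-C6 and 2.03 Å for C2-O3 at the transition state of the nitro member.

Start with C2-O3, the bond on the carbon that carries the group, and then take C8-C6. Bond orders are Wiberg bond orders in the IAO basis, at B3LYP-D3(BJ)/def2-SVP. The two members are about the same in the C2-O3 distance, the share of its change in bond order that C8-C6 has made and the share of its change in bond order that C2-O3 has made, all at the transition state. At the other end of the diene, C8-C6 at the transition state of the hydrogen member, 2.04 Å, is longer than that bond at the transition state of the nitro member, 1.98 Å.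

Set the two new bonds of the nitro member against each other and at the transition state of the nitro member, C2-O3 is less advanced than C8-C6. Where on the path do the two saddle points stand? The transition state is central in both members.

Where does each step end, once the ring has closed? The reaction energy in electronic energy between the separate, relaxed molecules of the two sides at ωB97M-V/def2-TZVP//B3LYP-D3(BJ)/def2-SVP in the gas phase for the nitro member, -29.7 kcal/mol, is lower than that for the hydrogen member, -28.2 kcal/mol.

The barriers can also be read from the calculation that supplied the geometries, where the barrier in electronic energy above the separated molecules at B3LYP-D3(BJ)/def2-SVP in the gas phase for the hydrogen member, 19.2 kcal/mol, and that for the nitro member, 20.1 kcal/mol, are about the same.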